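`C/[N:6]=[N+:4](\C)[N-:2]C(=O)C(F)(F)F.C1CC1[CH:5]=[CH2:1]`

Let us begin with the ring of reacting atoms at the saddle point. It has five atoms, and you can walk round it: N2 to N4 to N6, across to C5, on to C1, and back to N2. The transition state is exo. Now look at the reaction as drawn: `C/[N:6]=[N+:4](\C)[N-:2]C(=O)C(F)(F)F.C1CC1[CH:5]=[CH2:1]>>C[N:6]1[N:4](C)[N:2](C(=O)C(F)(F)F)[CH2:1][C@@H:5]1C1CC1`. The step drawn here, read from left to right, is a 1,3-dipolar cycloaddition of an azimine to an alkene.

What are the two molecules? The azimine is `C/[N:6]=[N+:4](\C)[N-:2]C(=O)C(F)(F)F`, a chain of three nitrogens: N6, N4 and N2. N6 carries a methyl group and is drawn with a double bond to N4. N4, the middle atom, carries another methyl group and a positive formal charge. N2 carries the negative formal charge and is bonded to the carbon of a carbonyl group. That carbonyl carbon bears a trifluoromethyl group.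

The alkene is `[CH2:1]=[CH:5]C1CC1`. Its double bond joins C5 and C1. C1 is a plain methylene end with two hydrogens. C5 carries one hydrogen and a cyclopropyl group. The carbons of that group stay as drawn from left to right.

Which bonds change? Two bonds form. N6-C5 is a new bond from the methyl-bearing end of the chain to the alkene carbon with the cyclopropyl group. N2-C1 is a new bond from the end with the carbonyl group to the methylene end. N6-N4, drawn double in the azimine, drops to a single bond. C5-C1 also drops to a single bond. No bond breaks in the step as drawn.

And what comes out? The product is `C[N:6]1[C@@H:5](C2CC2)[CH2:1][N:2](C(=O)C(F)(F)F)[N:4]1C`, a saturated ring of five atoms: three nitrogens in a row, then C1 and C5. It is drawn with no formal charges. Go round this ring and read off what each atom bears. N6 and N4 each keep their methyl group. N2 keeps its carbonyl group with the trifluoromethyl group on it. C1 is now a ring methylene. C5 keeps the cyclopropyl group and its one hydrogen, and it is drawn with a defined configuration.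

A bond's progress is the share made of its change in Wiberg bond order from end to end of the path; the energies, electronic, in the gas phase, at B3LYP-D3(BJ)/def2-SVP, count from the complex of the two partners. The barrier comes to 10.9 kcal/mol, the reaction energy to -34.3 kcal/mol. The saddle point in numbers: N6-C5 2.14 Å (bond order 0.37) and N2-C1 2.14 Å (bond order 0.35). On the mean the two forming bonds have come 37% of their way at the saddle point; the 45 steps of its class computed alike show a median of 39%, eight of ten between 35% and 41%: this step lies inside that span. These steps split at their median reaction energy, -26.9 kcal/mol: the more downhill half has its saddle points at a median of 38%, the other half at 40%: in this class the bonds have come less far at the saddle points of the more downhill steps; this step is of the more downhill half. Beside two other classes computed alike, from the most downhill on, each with its median reaction energy and the median of how far the bonds have come at its saddle points: 274 steps of the kind a retro-Diels-Alder loss of dinitrogen from a 3,6-dihydropyridazine to a diene: -31.5 kcal/mol, 38%; this step's own class, 45 steps: -26.9 kcal/mol, 39%; 210 steps of the kind a Diels-Alder reaction of an azine with an alkene: -7.0 kcal/mol, 42%. On a next step of this step's class allow for 4 points to either side of the class's median: eight of ten or more of its steps lie within that; less far the more downhill that next step is. At the more reliable ωB97M-V/def2-TZVP the median reaction energy for the Diels-Alder reaction of an azine with an alkene would be about -13 kcal/mol in place of -7.0 kcal/mol.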